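Which bonds have to break in `C=[C:7]1[O:5][C:1](=O)[C@:3]1(C)c1ccoc1>>C=[C:7]=[O:5].C[C:3](c1ccoc1)=[C:1]=O`? C3-C7 and C1-O5 break, and you will find no new pair of atoms joined on the product side. As drawn, from left to right, this step is a [2+2] cycloreversion of a 4-alkylidene beta-lactone to two ketenes. What is the reactant, then? You are looking at a four-membered lactone ring of three carbons and one oxygen, with an exocyclic methylene group and a carbonyl group on its carbons. Now give the ring atoms their labels: C7 bears the methylene and is bonded to O5, O5 to the carbonyl carbon C1, C1 to C3, and C3 to C7. What sits on C3? You find a methyl group and a furan ring, attached through the furan carbon beta to its oxygen, and C3 is drawn as a stereocentre. And the right-hand side? It holds two separate molecules. One is the parent ketene `C=[C:7]=[O:5]`, in which O5-C7 rises to a double bond and C7 stands between the methylene carbon and O5. The other is `C[C:3](c1ccoc1)=[C:1]=O`, in which C3-C1 rises to a double bond. There C1 is doubly bonded to both C3 and its oxygen, while C3 carries the methyl group and the furan ring, and its stereocentre is gone.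
One set of geometries, optimised at B3LYP-D3(BJ)/def2-SVP, serves both levels; reaction energies are differences between the separate, relaxed molecules of the two sides; the comparison is of electronic energies in the gas phase. The reaction energy of this step is 26.8 kcal/mol at B3LYP-D3(BJ)/def2-SVP, 20.5 kcal/mol at B3LYP-D3(BJ)/def2-TZVP: the reaction energy shifts by -6.3 kcal/mol. In this class, with 54 steps counted, the shift has its median at -6.3 kcal/mol; -7.4 kcal/mol to -6.0 kcal/mol holds eight of ten; among those counted, this step lies inside that span. As to a further step of the class, its reaction energy at B3LYP-D3(BJ)/def2-SVP less 6.3 kcal/mol stands for the one at B3LYP-D3(BJ)/def2-TZVP; the margin is 1.1 kcal/mol, as far as that span reaches from the median; such a margin covers the move from one level to the other and says nothing of the error left at the second. On this step 26.8 kcal/mol less 6.3 kcal/mol gives 20.5 kcal/mol, which is the value computed at B3LYP-D3(BJ)/def2-TZVP to the tenth. With the geometries unchanged, a better level, ωB97M-V/def2-TZVP, gives this step a reaction energy of +28.4 kcal/mol.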